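`[N-:8]=[N+:3]=[O:1].C[C:4](C)=[CH:5]OC(F)(F)F`

Look first at what sits on the reacting atoms. C4 carries two methyl groups, and C5 carries one hydrogen and the trifluoromethoxy group. In the other molecule, the chain runs from the terminal nitrogen N8 through the central nitrogen N3 to the oxygen O1. The reaction as drawn is `[N-:8]=[N+:3]=[O:1].C[C:4](C)=[CH:5]OC(F)(F)F>>C[C:4]1(C)[N:8]=[N:3][O:1][C@H:5]1OC(F)(F)F`. As drawn, from left to right, this step is a 1,3-dipolar cycloaddition of nitrous oxide to an alkene. O1-C5 and N8-C4 are the two new bonds. C5-C4 drops to a single bond, and O1-N3 drops to a single bond. The product has a ring of five atoms.

The forecaster reasoned that the nitrogen-nitrogen-oxygen unit would be very stable and reluctant to bend. It reasoned that any reaction of this dipole with an alkene should pay a large distortion price. The forecaster judged the orbital matching only moderate for N8 on the doubly methylated C4 and O1 on the oxygen-bearing C5. It expected a barrier somewhat above that of a simple alkene with this dipole. The forecaster thought that two new single bonds in place of two pi bonds would be a favorable trade. It thought the weak nitrogen-oxygen bond of the ring would count against the step. It expected the step to run downhill overall.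

Now to the barrier itself. Energies are given in electronic energy at ωB97M-V/def2-TZVP//B3LYP-D3(BJ)/def2-SVP in the gas phase and a barrier is counted from the separated molecules, unless something else is named. The calculation gives a barrier of 30.9 kcal/mol above the separated molecules, in electronic energy at ωB97M-V/def2-TZVP//B3LYP-D3(BJ)/def2-SVP in the gas phase. The blind forecast of 28.0 kcal/mol for the barrier in electronic energy above the separated molecules at ωB97M-V/def2-TZVP//B3LYP-D3(BJ)/def2-SVP in the gas phase proved 2.9 kcal/mol too low.

The two partners can also form a complex, and the count can start there. The same saddle point then comes with a barrier of 33.9 kcal/mol above the complex of the two partners, in electronic energy at ωB97M-V/def2-TZVP//B3LYP-D3(BJ)/def2-SVP in the gas phase. Counted from the complex of the two partners the barrier in electronic energy at B3LYP-D3(BJ)/def2-SVP in the gas phase is 4.2 kcal/mol higher than counted from the separated molecules. Keep basis-set superposition in mind: with a double-zeta basis, partners that sit close use each other's basis functions, so the complex and the saddle point both come out a few kcal/mol too low relative to the separated molecules.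

Now keep the structures and change only the method used for the energy. Level after level on the same structures (the saddle point and the minima on both sides, from B3LYP-D3(BJ)/def2-SVP), the barrier in electronic energy above the separated molecules in the gas phase reads 25.5 kcal/mol at B3LYP-D3(BJ)/def2-SVP, 29.1 kcal/mol at B3LYP/6-31G(d), 34.2 kcal/mol at ωB97X-D/def2-TZVP and 30.9 kcal/mol at ωB97M-V/def2-TZVP. Two of those readings can be set against the starting value. From B3LYP-D3(BJ)/def2-SVP to B3LYP/6-31G(d)//B3LYP-D3(BJ)/def2-SVP the barrier, counted from the separated molecules, rises by 3.6 kcal/mol; both barriers are in electronic energy in the gas phase. From B3LYP-D3(BJ)/def2-SVP to ωB97X-D/def2-TZVP//B3LYP-D3(BJ)/def2-SVP the barrier, counted from the separated molecules, rises by 8.7 kcal/mol; both barriers are in electronic energy in the gas phase.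

One last comparison remains for the saddle point. At B3LYP-D3(BJ)/def2-SVP, in electronic energy, a conductor-like polarizable continuum model of toluene in place of the gas phase moves the barrier, counted from the separated molecules, by 0.1 kcal/mol: the two values count as about the same. At B3LYP-D3(BJ)/def2-SVP, in electronic energy, the SMD (solvation model based on density) continuum model of toluene in place of the gas phase moves the barrier, counted from the separated molecules, by 0.7 kcal/mol: the two values count as about the same. A second pair comes next. At B3LYP-D3(BJ)/def2-SVP, in electronic energy, a conductor-like polarizable continuum model of acetonitrile in place of the gas phase moves the barrier, counted from the separated molecules, by 0.1 kcal/mol: the two values count as about the same. At B3LYP-D3(BJ)/def2-SVP, in electronic energy, the SMD (solvation model based on density) continuum model of acetonitrile in place of the gas phase lowers the barrier, counted from the separated molecules, by 1.5 kcal/mol.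

What remains is where the step leads. The step has a reaction energy that comes to -16.8 kcal/mol between the separate, relaxed molecules of the two sides, in electronic energy at ωB97M-V/def2-TZVP//B3LYP-D3(BJ)/def2-SVP in the gas phase. The blind forecast of -15.0 kcal/mol for the reaction energy in electronic energy between the separate, relaxed molecules of the two sides at ωB97M-V/def2-TZVP//B3LYP-D3(BJ)/def2-SVP in the gas phase proved 1.8 kcal/mol too high, which counts as a hit. The path has a reaction energy that comes to -13.8 kcal/mol between the minima at the two ends of the path, in electronic energy at ωB97M-V/def2-TZVP//B3LYP-D3(BJ)/def2-SVP in the gas phase. The same path has a reaction energy that comes to -6.7 kcal/mol between the minima at the two ends of the path, in electronic energy at B3LYP-D3(BJ)/def2-SVP in the gas phase.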